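Faced with `C/[C:3]([CH3:7])=[C:8](C)/[CH:9]=[N:4]/c1ccco1>>C[C:3](=[CH2:7])/[C:8](C)=[CH:9]\[NH:4]c1ccco1`, the forecaster thought at once of H7 shared between C7 and N4 in a cyclic transition state.

The step drawn here, read from left to right, is a [1,5] sigmatropic shift of hydrogen from a methyl group, cis to the imine carbon and facing the lone pair of nitrogen, to the nitrogen of a 1-azadiene, giving a dienamine.

The drawing itself supplies the connectivity. C7 is one of two methyl carbons on C3, C3 is doubly bonded to C8, C8 carries a further methyl group and is joined to C9, and C9 is doubly bonded to N4, which bears the furan ring. H7-C7 breaks and H7-N4 forms. C7-C3 rises to a double bond, as does C8-C9, while C3-C8 drops to a single bond and so does C9-N4.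

The forecaster reasoned that a strong carbon-hydrogen bond must stretch before the new nitrogen-hydrogen bond compensates. The forecaster argued that the array of atoms must fold for the methyl hydrogen to reach nitrogen. Nitrogen was thought to be a better acceptor than carbon, so the barrier should sit somewhat below that of the all-carbon counterpart. The furan ring should slightly weaken nitrogen as an acceptor, but it should also stabilize the product by conjugation. The forecaster judged the reaction to be close to thermoneutral, so the transition state should be central. H7 should then stand nearly equidistant from C7 and N4.

The calculation can now be taken point by point. Its structure at the top of the path shows a single imaginary frequency of 1799i cm-1, and the path has a single stage. The methyl carbon's hold on H7 is traced through an H7-C7 distance of 1.10 Å at the reactant end of the path and an H7-C7 distance of 1.41 Å at the transition state. The forecast of 1.40 Å for H7-C7 turned out 0.01 Å too short, which counts as a hit. The nitrogen side is read the same way, with an H7-N4 distance of 1.01 Å at the product end of the path and an H7-N4 distance of 1.31 Å at the transition state. The forecast of 1.35 Å for H7-N4 turned out 0.04 Å too long, which counts as a hit.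

How far have the bonds come at this point? By bond order is meant the Wiberg bond order in the IAO basis, by charge the IAO charge, at B3LYP-D3(BJ)/def2-SVP. For the migrating hydrogen, the calculation assigns a bond order of 0.43 for H7-C7 at the transition state and a bond order of 0.45 for H7-N4. In the framework, the optimised structure has a bond order of 1.35 for C7-C3 and a bond order of 1.39 for C8-C9. Beside these stand a bond order of 1.36 for C3-C8 and a bond order of 1.40 for C9-N4. The charge on the hydrogen is given by 0.15 e on H7 at the reactant end of the path and 0.23 e on H7 at the transition state. On the bond being broken, H7-C7 has covered 55% of the way to its product bond order. On the bond being made, H7-N4 has covered 51% of the way to its product bond order. The two forming and breaking bonds have made 53% of their change in bond order on average. The blind forecast that the transition state would be central holds: the transition state is central.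

The energies remain. The level is B3LYP-D3(BJ)/def2-TZVP//B3LYP-D3(BJ)/def2-SVP in the gas phase, the energies are given in electronic energy and a barrier is counted from the minimum at the reactant end of the path, unless something else is named. The two ends of the path are separated by a reaction energy of 4.9 kcal/mol at B3LYP-D3(BJ)/def2-TZVP//B3LYP-D3(BJ)/def2-SVP in the gas phase, in electronic energy, between the minima at the two ends of the path. At this level and between these minima, the reaction is more uphill than the forecaster's guess of close to thermoneutral. For the crossing itself, the computed profile has a 27.6 kcal/mol barrier at B3LYP-D3(BJ)/def2-TZVP//B3LYP-D3(BJ)/def2-SVP in the gas phase, in electronic energy, above the minimum at the reactant end of the path. The blind forecast of 33.0 kcal/mol for the barrier in electronic energy above the minimum at the reactant end of the path at B3LYP-D3(BJ)/def2-TZVP//B3LYP-D3(BJ)/def2-SVP in the gas phase turned out 5.4 kcal/mol too high.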